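The pentafluorophenyl member: `CC(C)/[CH:9]=[S+:5]/[O-:8].Fc1c(F)c(F)c([CH:7]=[CH2:6])c(F)c1F>>CC(C)[C@H:9]1[S:5][O:8][C@@H:7](c2c(F)c(F)c(F)c(F)c2F)[CH2:6]1`. The cyclopropyl member: `CC(C)/[CH:9]=[S+:5]/[O-:8].C1CC1[CH:7]=[CH2:6]>>CC(C)[C@@H:9]1[S:5][O:8][C@H:7](C2CC2)[CH2:6]1`.

The two reactions shown share their class: either one, taken from left to right as drawn, is a 1,3-dipolar cycloaddition of a sulfine (a thiocarbonyl oxide) to an alkene.

Same in both: the left-hand side is two molecules, and one of them is the identical sulfine, with an isopropyl group on C9, C9 double-bonded to S5, and S5 singly bonded to O8, a positive formal charge on S5 and a negative one on O8. The other molecule on the left is an alkene with one substituent: C6 is its methylene end, C7 its substituted carbon. The right-hand side is one neutral molecule, a five-membered ring whose atoms in order are C9, S5, O8, C7 and C6.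

New on the right: C9-C6 and O8-C7, two bonds that join the two molecules. C9-S5 drops to a single bond, and C6-C7 drops to a single bond. Both formal charges are gone. No pair of atoms bonded on the left comes apart on the right.

The one changed group is the substituent on C7. In the pentafluorophenyl member it is a benzene ring carrying five fluorines, in the cyclopropyl member a three-membered carbon ring, each attached through one ring carbon. On the left it sits on C7, an atom of the alkene double bond; on the right it sits on C7 as well, now a ring carbon bonded to O8. Either way it stands directly on an atom whose bonds change, and the group's remaining atoms lie further off.

The four numbers rest on the structures optimised at B3LYP-D3(BJ)/def2-SVP, on which the harmonic frequencies are computed at the same level; lower means further towards the negative; at 1.0 kcal/mol or less apart, two reaction energies are too close to call; one definition serves both members: right-hand side less left-hand side, taken between the separate, relaxed molecules of the two sides; what is compared throughout is the reaction energy at B3LYP-D3(BJ)/def2-SVP in the gas phase; the zero-point-corrected energy of a molecule is its electronic energy together with what its harmonic vibrations hold at absolute zero.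

The reaction energies in electronic energy are -42.1 kcal/mol (the pentafluorophenyl member) and -45.9 kcal/mol (the cyclopropyl member); the cyclopropyl member's reaction energy is the lower of the two, by 3.8 kcal/mol.

The pentafluorophenyl member has a reaction energy of -37.7 kcal/mol in the zero-point-corrected energy, the cyclopropyl member one of -41.1 kcal/mol; the cyclopropyl member's reaction energy is the lower of the two, by 3.4 kcal/mol.

On paper, the cyclopropyl member's reaction forwards and the pentafluorophenyl member's backwards add up to an exchange, whose energy is the cyclopropyl member's reaction energy less the pentafluorophenyl member's.

As the kind of energy changes, the pentafluorophenyl member's reaction energy shifts by +4.4 kcal/mol, the cyclopropyl member's by +4.8 kcal/mol; the difference reads -3.8 kcal/mol in electronic energy and -3.4 kcal/mol in the zero-point-corrected energy and so changes by 0.4 kcal/mol.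

For 480 pairs from 376 reactions of the class, the median sizes are 4.8 kcal/mol for the shift of a reaction energy and 0.2 kcal/mol for the change of a difference; in eight pairs out of ten the change stays at 0.4 kcal/mol or less; for the 374 pairs that can be ranked in electronic energy, the ranking in the zero-point-corrected energy is the same in 360, reversed in none and too close to call in 14; that count includes this pair.

If a further pair from the class is to be judged, no correction is applied: the difference in electronic energy is taken over in the zero-point-corrected energy, and eight times out of ten that misses by 0.4 kcal/mol or less; the lower member stays the lower in 360 of 374 pairs that can be ranked; the 0.2 kcal/mol of a difference compares with 4.8 kcal/mol for a reaction energy on its own: at least double; agreement between the two settings is counted; the accuracy of the harmonic treatment is a separate matter.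

Carried over unchanged, this pair's difference would be off by 0.4 kcal/mol, within the 0.4 kcal/mol allowed; and the cyclopropyl member keeps the lower reaction energy from electronic energy to the zero-point-corrected energy.

How often such an estimate holds was counted on some computed cases of the class; for further cases it may hold less often.

A basis as small as def2-SVP describes oxidised sulfur poorly. On the same geometries the more reliable ωB97M-V/def2-TZVP gives electronic reaction energies of -34.9 kcal/mol for the pentafluorophenyl member and -37.3 kcal/mol for the cyclopropyl member.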